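Let us stand where the forecaster stood, in front of two structures and nothing else. The step as drawn is `CO/[CH:7]=[CH:5]/CCC/[CH:1]=[CH:2]/[C:4](C(F)(F)F)=[CH2:8]>>CO[C@H:7]1[CH2:8][C:4](C(F)(F)F)=[CH:2][C@@H:1]2CCC[C@@H:5]21`. As drawn, from left to right, this step is an intramolecular Diels-Alder reaction. We read the board together: C8, C4, C2 and C1 form the diene, with the trifluoromethyl group on C4. C7 and C5 are the other partner, with the methoxy group on C7, and three methylene carbons tie C5 back to C1. Two bonds form, C8-C7 and C1-C5. C4-C2 rises to a double bond, while C8-C4, C2-C1 and C7-C5 each drop to a single bond. The product has a six-membered ring fused to a five-membered ring.

The forecaster reasoned that the methoxy group would make C5 the nucleophilic end of the enol ether. It reasoned that the trifluoromethyl group would make C8 the electrophilic end of the diene. The tether should force C5 onto C1 rather than onto C8, and the forecaster concluded that the best donor-acceptor match would go unused. The forecaster expected the electron-poor diene to ease the barrier somewhat, though less than a matched orientation would. The saturated chain should also cost conformational freedom. The forecaster weighed these factors and guessed a figure for the barrier.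

For the geometry, the forecaster reasoned that the tether would bring C1 and C5 close, and that C1-C5 should be the more advanced bond. It expected C8-C7 to trail, since that bond would link two electron-poor carbons with no help from the tether. The forecaster expected the pi system to be only partly disrupted and judged the transition state central.

Now we turn to the calculation. The optimised structure is a cis transition state, with a single imaginary frequency of 497i cm-1. At the methylene end of the diene, the structure has a C8-C7 distance of 2.29 Å at the transition state. The forecast of 2.40 Å for C8-C7 is 0.11 Å longer than the calculated value and counts as a hit. The tether end of the diene shows a C1-C5 distance of 2.22 Å. The forecast of 2.15 Å for C1-C5 is 0.07 Å shorter than the calculated value and counts as a hit. C8-C7 at the transition state, 2.29 Å, is longer than C1-C5, 2.22 Å. Next come a C8-C7 distance of 1.53 Å at the product end of the path and a C1-C5 distance of 1.55 Å.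

We take the climb next. What follows is electronic energy at ωB97M-V/def2-TZVP on geometries from B3LYP-D3(BJ)/def2-SVP in the gas phase wherever nothing else is named, with each barrier counted from the reactant at its lowest located minimum. The climb comes out as a 29.7 kcal/mol barrier in electronic energy above the reactant at its lowest located minimum at ωB97M-V/def2-TZVP//B3LYP-D3(BJ)/def2-SVP in the gas phase. The blind forecast of 24.0 kcal/mol for the barrier in electronic energy above the reactant at its lowest located minimum at ωB97M-V/def2-TZVP//B3LYP-D3(BJ)/def2-SVP in the gas phase lies 5.7 kcal/mol under the calculated value. The whole step comes with a reaction energy of -39.1 kcal/mol in electronic energy between the separate, relaxed molecules of the two sides at ωB97M-V/def2-TZVP//B3LYP-D3(BJ)/def2-SVP in the gas phase.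

Now we look at the bonding at the saddle point. By bond order is meant the Wiberg bond order in the IAO basis, by charge the IAO charge, at B3LYP-D3(BJ)/def2-SVP. The two new bonds show a C8-C7 bond order of 0.34 at the transition state and a C1-C5 bond order of 0.37. The three drawn double bonds carry a C8-C4 bond order of 1.48, a C2-C1 bond order of 1.46 and a C7-C5 bond order of 1.44. The drawn single bond of the diene carries a C4-C2 bond order of 1.35. C8-C7 has covered 34% of the way to its product bond order, and C1-C5 has covered 38% of the way to its product bond order. On average the two forming bonds stand at 36% of their change in bond order, and the structure has a synchronicity of 0.95 at the transition state. At the transition state, C1-C5 and C8-C7 are about equally far along. In the motion across the saddle point, of the stretching of the two forming bonds in the imaginary mode, C8-C7 makes up 56%, and of the stretching of the two forming bonds in the imaginary mode, C1-C5 makes up 44%. Along the path C1-C5 and C8-C7 change together, and the path has a single stage.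

That brings us to the look of the saddle point. The blind forecast that the transition state would be central does not hold: this is an early transition state.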